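`C[CH:8]=[N+:7]=[N-:5].C[C:3](C1CC1)=[CH2:2]`

Let us begin with the ring of five atoms in which the bonds change, C8, N7, N5, C2 and C3, and put the whole reaction on the board: `C[CH:8]=[N+:7]=[N-:5].C[C:3](C1CC1)=[CH2:2]>>C[C@@H:8]1[N:7]=[N:5][CH2:2][C@@:3]1(C)C1CC1`.

As drawn, from left to right, this step is a 1,3-dipolar cycloaddition of a diazo compound to an alkene.

Take the partners one at a time. In `C[CH:8]=[N+:7]=[N-:5]` the chain runs from C8 through N7 to N5. C8 carries one hydrogen and a methyl group, N7 bears the formal positive charge, and N5, at the terminus, bears the formal negative charge. In `C[C:3](C1CC1)=[CH2:2]` the double bond joins C3 and C2. C3 carries a methyl group and a cyclopropyl ring, and C2 is a methylene end with two hydrogens.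

Now we look across to `C[C@@H:8]1[N:7]=[N:5][CH2:2][C@@:3]1(C)C1CC1`. Two bonds form, C8-C3 and N5-C2. C8-N7 drops to a single bond, and C3-C2 drops to a single bond. Reading round the new ring, we see C8 joined to N7 and to C3, and C2 joined to C3 and to N5. The two carbons with substituents, C8 and C3, now stand next to each other, and N5 is bonded to the methylene carbon C2. No charge remains on N7 or N5 as drawn.

We need two conventions on the board for the walk along the path. Bond orders are Wiberg bond orders in the IAO basis. Energies are given in electronic energy at B3LYP-D3(BJ)/def2-SVP in the gas phase and a barrier is counted from the complex of the two partners, unless something else is named.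

We start by marking the two pairs of atoms that have to meet, C8 with C3 and N5 with C2: 26% of the way along the stretch of the path in which the bonds change, the electronic energy at B3LYP-D3(BJ)/def2-SVP in the gas phase lies 16.6 kcal/mol above the complex of the two partners; C8-C3 measures 2.45 Å (bond order 0.17), N5-C2 measures 2.37 Å (0.17).

Where does the transition state lie? 41% of the stretch of the path in which the bonds change lies before the transition state.

How high is it? We write up an 18.9 kcal/mol barrier in electronic energy above the complex of the two partners at B3LYP-D3(BJ)/def2-SVP in the gas phase. Right beside it goes a 21.3 kcal/mol barrier in electronic energy above the complex of the two partners at ωB97M-V/def2-TZVP//B3LYP-D3(BJ)/def2-SVP in the gas phase.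

How far have the two forming bonds come at that point? At the transition state the two forming bonds stand, on average, at 34% of their change in bond order; under 40% counts as early and over 60% as late, so it is early; the per cent of the stretch measures something else, the place on the way. Along the path the bonds change in one stage.

The pair to keep our eyes on is still C8-C3 and N5-C2, now on the other side of the transition state: 97% of the way along the stretch of the path in which the bonds change, the electronic energy at B3LYP-D3(BJ)/def2-SVP in the gas phase lies 17.1 kcal/mol below the complex of the two partners; C8-C3 measures 1.68 Å (bond order 0.90), N5-C2 measures 1.64 Å (0.91).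

The point at 97% of that stretch is not the path's end: its energy stands 9.6 kcal/mol above the minimum at the product end of the path. For the whole step the calculation finds a reaction energy that comes to -26.7 kcal/mol in electronic energy between the minima at the two ends of the path at B3LYP-D3(BJ)/def2-SVP in the gas phase. This step's reaction energy is better taken from ωB97M-V/def2-TZVP, which on the same geometries gives -34.6 kcal/mol.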